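`N#Cc1ccc([C:7](=[CH2:1])[N-:6][N+:4]#[C:9]c2ccccc2)cc1`

A para-cyanophenyl group sits on C7 and an unsubstituted phenyl group on C9 in the reaction as drawn: `N#Cc1ccc([C:7](=[CH2:1])[N-:6][N+:4]#[C:9]c2ccccc2)cc1>>N#Cc1ccc([C:7]2=[N:6][N:4]=[C:9](c3ccccc3)[CH2:1]2)cc1`. As drawn, from left to right, this step is a 1,5-electrocyclisation of an N-vinyl nitrile imine.

The reactant, `[CH2:1]=[C:7]([N-:6][N+:4]#[C:9]c1ccccc1)c1ccc(C#N)cc1`, is a neutral molecule that carries two formal charges, and its reacting atoms form an open chain of five: C1, C7, N6, N4, C9. At one end stands C1, a methylene end with two hydrogens and a double bond to C7. C7 is the substituted carbon of the vinyl unit, and it holds C1, N6 and the cyano-bearing ring. The cyano group stands on that ring at the position para to C7, outside the chain, and it is untouched in the product. N6 carries the formal negative charge and has two neighbours, C7 and N4. N4 carries the formal positive charge and is drawn with a triple bond to C9. C9, at the other end of the chain, holds N4 and the phenyl ring and has no hydrogen. The two ends of the chain are therefore a bare methylene carbon and a phenyl-bearing carbon.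

The new bond is C9-C1, which joins those two ends. C9-N4 goes from a triple bond as drawn to a double bond. N6-C7 rises to a double bond. C7-C1 drops to a single bond. The link between the two nitrogens is drawn single on both sides of the arrow. No atom leaves the molecule and no hydrogen moves.

The product, `N#Cc1ccc([C:7]2=[N:6][N:4]=[C:9](c3ccccc3)[CH2:1]2)cc1`, has a new five-membered ring of three carbons and two nitrogens, and it carries no formal charges. C1 now stands between C7 and C9 with its two hydrogens, and C7 and C9 each keep their aryl ring.

In this class one molecule passes through the saddle point; level, geometries and harmonic frequencies: B3LYP-D3(BJ)/def2-SVP; an ideal gas, 298.15 K, 1 atm; barriers count from the reactant at its lowest located minimum. From electronic to Gibbs free energy a barrier adds three changes: zero-point energy, thermal enthalpy, and entropy times minus the temperature. This reaction's barrier: 16.7 kcal/mol in electronic energy, 17.8 kcal/mol in free energy; the correction is +1.1 kcal/mol. The entropy term alone comes to +2.4 kcal/mol: a single molecule keeps its translation and nearly all its rotation on the way to the saddle point. Over 99 counted reactions of the class: a median of +0.7 kcal/mol, -0.1 kcal/mol to +1.2 kcal/mol for four in five; here it lies inside that range. What to try on a further reaction of the class: add 0.7 kcal/mol, allow a margin of 0.8 kcal/mol; at least four cases in five stayed inside that. Here: 16.7 kcal/mol plus 0.7 kcal/mol makes 17.4 kcal/mol, against 17.8 kcal/mol computed: 0.4 kcal/mol apart, inside the margin.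

How often such an estimate holds was counted on some computed cases of the class; for further cases it may hold less often.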